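`C/[CH:4]=[CH:3]/[CH-:6][N+:9](C1CCC1)=[CH2:2]>>C[C@H:4]1[CH2:2][N:9](C2CCC2)[CH:6]=[CH:3]1`

`C/[CH:4]=[CH:3]/[CH-:6][N+:9](c1ccc(C#N)cc1)=[CH2:2]>>C[C@H:4]1[CH2:2][N:9](c2ccc(C#N)cc2)[CH:6]=[CH:3]1`

As drawn, from left to right, either reaction is a 1,5-electrocyclisation of a C-vinyl azomethine ylide.

The two reactants differ at one position only, the group on N9: the cyclobutyl member carries a saturated four-membered carbocycle, joined to N9 through one ring carbon, and the 4-cyanophenyl member carries a benzene ring joined to N9, with the cyano group at the ring position opposite that attachment. All else in the drawing is common to both. N9 bears a formal positive charge and is double-bonded to the methylene carbon C2. Its other chain neighbour, C6, bears a formal negative charge. C6 is attached to C3, and C3 is double-bonded to C4, which carries a methyl group. In each reaction C2-C4 forms, the one new bond, and it closes a five-membered ring of N9, C2, C4, C3 and C6. No bond breaks as drawn. N9-C2 drops to a single bond, C3-C4 drops to a single bond, and C6-C3 rises to a double bond. The varied group stays on N9, an atom directly bonded to C2, which is one end of the new bond; none of the group's own bonds changes as drawn. The products are neutral, with the varied group on N9 and the methyl group on C4.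

A barrier means, for both members, the height above the reactant at its lowest located minimum; every barrier below is an electronic energy at B3LYP-D3(BJ)/def2-SVP; each structure is the one optimised in the gas phase, with the solvent model added by a single-point calculation; at 1.0 kcal/mol or less a gap counts as too close to call.

In the gas phase the calculation gives 10.5 kcal/mol for the cyclobutyl member and 8.4 kcal/mol for the 4-cyanophenyl member: the 4-cyanophenyl member has the lower barrier, by 2.1 kcal/mol.

For the cyclobutyl member the barrier in a conductor-like polarizable continuum model of acetonitrile is 10.8 kcal/mol, for the 4-cyanophenyl member it is 8.1 kcal/mol: the 4-cyanophenyl member has the lower barrier, by 2.7 kcal/mol.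

The cyclobutyl member's barrier moves by +0.3 kcal/mol from the gas phase to the conductor-like model of acetonitrile, the 4-cyanophenyl member's by -0.3 kcal/mol; taken as the 4-cyanophenyl member's barrier less the cyclobutyl member's, the gap is -2.1 kcal/mol in the gas phase and -2.7 kcal/mol in the conductor-like model of acetonitrile, a move of 0.6 kcal/mol.

Over 169 counted pairs, made of 127 reactions of this class, 0.3 kcal/mol is the median size of a barrier's move and 0.3 kcal/mol that of a gap's; eight of ten gaps move by 0.8 kcal/mol or less; where the gap is called in the gas phase, in 86 pairs, the order holds in the conductor-like model of acetonitrile in 67, turns in none and is too close to call in 19; the class's count takes in this pair too.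

Should a further pair of this class come up, what the gap is in the gas phase serves as the estimate in the conductor-like model of acetonitrile, and eight of ten stay within 0.8 kcal/mol of that; a barrier by itself moves by 0.3 kcal/mol in the median, no further than a gap (0.3 kcal/mol); these numbers are on the change of medium alone, not on how true the continuum model is.

With 0.6 kcal/mol, the move of this pair's gap lies within the allowance of 0.8 kcal/mol; the 4-cyanophenyl member has the lower barrier in the gas phase and in the conductor-like model of acetonitrile alike: the order holds.

How often such an estimate holds was counted on some computed cases of the class; for further cases it may hold less often.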